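Start with the bonds that have to be made and broken, and read them off the reaction as drawn: `C[N-:1][N+:6]#[C:2]C(F)(F)F.COB(OC)[C:9]#[CH:7]>>COB(OC)[c:9]1[n:1](C)[n:6][c:2](C(F)(F)F)[cH:7]1`. The step drawn here, read from left to right, is a 1,3-dipolar cycloaddition of a nitrile imine to an alkyne.

Which bonds are new? There are two: C2-C7 forms, and N1-C9 forms. Which bonds break? None breaks outright: every pair of atoms bonded on the left is still bonded on the right. What changes is the order of bonds between atoms already joined. C2-N6 is a triple bond in the nitrile imine and a double bond in the product. C7-C9 is a triple bond in the alkyne and a double bond in the product. N1 and N6 are joined by one line on each side of the arrow.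

Now take the partners one at a time. What is the nitrile imine? It is `C[N-:1][N+:6]#[C:2]C(F)(F)F`, a chain of N1, N6 and C2. N1 carries a methyl group and the formal negative charge. N6 stands in the middle, with the formal positive charge and no substituent. C2 carries the trifluoromethyl group. And the alkyne? It is `COB(OC)[C:9]#[CH:7]`, with its triple bond between C9 and C7. C7 is the terminal carbon and carries a hydrogen. C9 carries a boron atom, and that boron carries two methoxy groups.

How do the ends meet? Read the labels across the arrow. The carbon end of the nitrile imine, C2, meets the terminal carbon C7, and the nitrogen end, N1, meets the boron-bearing carbon C9. At the saddle point the reacting atoms form a ring of five atoms: N1, N6, C2, C7 and C9.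

What stands where in the product? It is `COB(OC)[c:9]1[n:1](C)[n:6][c:2](C(F)(F)F)[cH:7]1`, and you can count a ring of five atoms in it, two neighbouring nitrogens and three carbons. The methyl group on N1 stands next to the boron group on C9. C7 keeps its hydrogen and lies between C9 and C2. The trifluoromethyl group on C2 stands next to N6. The formal charges on N1 and N6 are gone.

How far a bond has come means the share that it has made of its change in Wiberg bond order between the path's two ends; energies are electronic, at B3LYP-D3(BJ)/def2-SVP, in the gas phase, counted from the complex of the two partners. The step has a barrier of 6.1 kcal/mol and a reaction energy of -106.1 kcal/mol. At the saddle point C2-C7 measures 2.28 Å (bond order 0.23) and N1-C9 measures 2.65 Å (bond order 0.11). 13%: so far, on the mean, the two forming bonds have come at the saddle point; over 149 steps of the class, computed alike, the median is 15%, and the middle eight tenths run from 13% to 17%: this step lies at the lower edge of that span, within a point of its end. Cut in two at their median reaction energy, -107.9 kcal/mol, these steps part so: the more downhill half has its saddle points at a median of 14%, the other half at 16%: 2 points apart, the more downhill half the less far along, but step by step the tie is weak (a correlation of +0.44 between reaction energy and progress; under +0.50): in this class the two halves do not part clearly; this step is of the less downhill half. Its class beside two others computed alike, in the order of their median reaction energies; each gives that median and the median of how far the bonds have come at the saddle points: this step's own class, 149 steps: -107.9 kcal/mol, 15%; 36 steps of the kind a transfer of two hydrogens from an amine borane to an imine: -19.1 kcal/mol, 38%; 67 steps of the kind a [1,7]-sigmatropic hydrogen shift: -3.7 kcal/mol, 49%. Eight of ten or more of the steps of this step's class keep within 2 points of its median; allow for as much on a next step of the class.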